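`C[c:4]1[nH][c:8](=O)[o:1][c:3]1O>>C[C:4]1([C:3](O)=[O:1])N[C:8]1=O` is the step under study. As drawn, the starting material is a five-membered ring holding one oxygen and one nitrogen atom, with a methyl group, a hydroxyl group and a ring carbonyl group. The product is a three-membered lactam that carries the methyl group and a carboxylic acid group on one carbon. C8-C4 forms and C8-O1 breaks.

Reactant end of the path, transition state, product end: in that order, the labelled atoms' IAO charges, at B3LYP-D3(BJ)/def2-SVP, in e: C8 0.56, 0.60, 0.47; O1 -0.33, -0.56, -0.46; C3 0.33, 0.44, 0.51; C4 0.00, -0.15, 0.01.

C4 is the ring carbon that bears the methyl group and sits next to the nitrogen; O1 is the ring oxygen, which ends up as the carbonyl oxygen of the acid group. For these two atoms the calculation finds that at the transition state C4 is more negative than at the reactant end of the path, by 0.15 e, and than at the product end, by 0.16 e; at the transition state O1 is more negative than at the reactant end of the path, by 0.23 e, and than at the product end, by 0.10 e. C3 is the carbon that carries the hydroxyl group, placed between O1 and C4 in the ring, and the largest shift toward positive charge among the labelled atoms on the way to the transition state is C3's: 0.11 e. Summed without regard to sign, the charge on the labelled atoms is larger at the transition state than at either end of the path.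

Bond by bond, the Wiberg order (IAO basis, at B3LYP-D3(BJ)/def2-SVP) at the reactant end of the path, the transition state, the product end: C8-C4 0.02, 0.14, 0.85; C8-O1 0.96, 0.17, 0.02; C3-O1 1.01, 1.44, 1.76; C3-C4 1.63, 1.31, 0.96.

C8 is the ring carbonyl carbon, bonded to the nitrogen and to O1 in the starting ring and to the nitrogen and C4 in the lactam. Of its two bonds, at the transition state C8-O1, which breaks, has gone through 84% of its change in bond order, the most among the bonds that form or break, and C8-C4, which forms, through 14%, the least. Added up over the changing bonds that end at one atom, the Wiberg orders at the reactant end of the path, at the transition state and at the product end come to: C4 (C8-C4 and C3-C4): 1.65, 1.45, 1.81, lowest at the transition state; O1 (C8-O1 and C3-O1): 1.97, 1.61, 1.78, lowest at the transition state; C3 (C3-O1 and C3-C4): 2.64, 2.75, 2.72, at the transition state neither lowest nor highest by as much as 0.10. Lowest at the transition state, by 0.10 or more against both ends, in 95, neither lowest nor highest by that much in 5, highest in 0: that is how the sum of the orders of an atom's changing bonds stands in every 100 labelled atoms, in the steps computed for this set as this one was, that have two or more such bonds and are more negative at the transition state than at either end of the path; C4 is among the 95 with the lowest sum at the transition state; O1 is among the 95 with the lowest sum at the transition state.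

With the reacting atoms O1, C3, C4 and C8 forming a ring of four atoms at the transition state, the computed path has a barrier of 49.2 kcal/mol in electronic energy above the minimum at the reactant end of the path at ωB97M-V/def2-TZVP//B3LYP-D3(BJ)/def2-SVP in the gas phase.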